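`CO[C:7]1=[N:8][C@@H:4](c2ccncc2)[CH2:3]1>>CO[C:7](/[N:8]=[CH:4]\c1ccncc1)=[CH2:3]`

`CO[C:7]1=[N:8][C@@H:4]([Si](C)(C)C)[CH2:3]1>>CO[C:7](/[N:8]=[CH:4]\[Si](C)(C)C)=[CH2:3]`

Each of the two reactions drawn here, read from left to right, is a four-electron ring opening of a 1-azetine.

The single change between the two structures is the group on C4: a pyridine ring, bonded through the carbon opposite its nitrogen, in the 4-pyridyl member, and a silicon bearing three methyl groups, bonded through that silicon, in the trimethylsilyl member. Everything else is the same in the two reactants. Each is a four-membered ring of C3, C4, N8 and C7. C7 carries a methoxy group and is double-bonded to N8; C3 is a methylene; C4 carries one hydrogen as well as the changed group and is a stereocentre as drawn. In both reactions C3-C4 breaks, and no bond forms between atoms that were apart. C3-C7 rises to a double bond, N8-C4 rises to a double bond, and C7-N8 drops to a single bond. The changed group sits directly on C4, one end of the bond that breaks, and stays attached there. Each product is an open chain running C3, C7, N8, C4: a terminal methylene at C3, the methoxy group still on C7, and C4 carrying its hydrogen and the group, with C7 and the group drawn cis across the N8-C4 double bond.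

The geometries come from B3LYP-D3(BJ)/def2-SVP for both levels; the numbers compared are electronic energies in the gas phase; a gap is called only where it is larger than 1.0 kcal/mol; for either member a barrier is the height above the reactant at its lowest located minimum.

At B3LYP-D3(BJ)/def2-SVP one finds a barrier of 36.6 kcal/mol for the 4-pyridyl member and of 33.4 kcal/mol for the trimethylsilyl member; the gap is 3.2 kcal/mol, and the lower barrier is the trimethylsilyl member's.

At B3LYP-D3(BJ)/def2-TZVP the calculation gives 35.6 kcal/mol for the 4-pyridyl member and 32.4 kcal/mol for the trimethylsilyl member; between the two lies a gap of 3.2 kcal/mol, the trimethylsilyl member being the lower.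

Between B3LYP-D3(BJ)/def2-SVP and B3LYP-D3(BJ)/def2-TZVP the two barriers move by -1.0 kcal/mol (the 4-pyridyl member) and -1.0 kcal/mol (the trimethylsilyl member); the gap, the trimethylsilyl member's barrier less the 4-pyridyl member's, stays at -3.2 kcal/mol: unchanged to the tenth.

Taking the counted pairs of the class together, 399 pairs of 336 reactions, the same change of level moves a barrier by 1.3 kcal/mol in the median and a pair's gap by 0.3 kcal/mol, sizes without sign; eight of ten gaps move by 1.0 kcal/mol or less; where the gap is called at B3LYP-D3(BJ)/def2-SVP, in 266 pairs, the order holds at B3LYP-D3(BJ)/def2-TZVP in 243, turns in none and is too close to call in 23; this pair is one of those counted.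

As for a further pair of this class, what the gap is at B3LYP-D3(BJ)/def2-SVP serves as the estimate at B3LYP-D3(BJ)/def2-TZVP, and eight of ten stay within 1.0 kcal/mol of that; the barriers themselves move at least twice as far: 1.3 kcal/mol in the median against 0.3 kcal/mol; these numbers are on the change of level alone, not on how true either level is.

This pair's gap moves by 0.0 kcal/mol, within the allowance of 1.0 kcal/mol; and the order stands: the lower barrier is the trimethylsilyl member's at B3LYP-D3(BJ)/def2-SVP and at B3LYP-D3(BJ)/def2-TZVP.

How often such an estimate holds was counted on some computed cases of the class; for further cases it may hold less often.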